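Which groups sit on or next to the reacting atoms in `Clc1cccc(-c2ccc([C:5]3=[CH:10][C:9](=[O:3])[C:4](=[O:1])[O:6]3)cc2)c1>>Clc1cccc(-c2ccc([C:5]([CH:10]=[C:9]=[O:3])=[O:6])cc2)c1.[C-:4]#[O+:1]`? C5 bears an aryl group: a benzene ring joined to C5 and, at its para position, to a second benzene ring that has a chlorine meta to the link between the two rings. C10, the neighbour of C5, bears one hydrogen as its only substituent. C9 bears the carbonyl oxygen O3, and C4 bears the carbonyl oxygen O1. C4 is also bonded to the ring oxygen O6, and O6 is bonded to C5.

The step drawn here, read from left to right, is a loss of carbon monoxide from a furan-2,3-dione to an alpha-oxoketene.

What does the reactant look like as a whole? The reactant `[O:3]=[C:9]1[CH:10]=[C:5](c2ccc(-c3cccc(Cl)c3)cc2)[O:6][C:4]1=[O:1]` has a five-membered ring. Going round it, the atoms are C5, C10, C9, C4 and O6, with a double bond between C5 and C10 and two adjacent carbonyl groups at C9 and C4.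

Which bonds are lost? Two bonds of that ring break: O6-C4 and C4-C9. Both sit at C4, so C4 departs with its oxygen O1 and the ring opens to a chain. No new bond appears between atoms that were apart in the reactant.

What becomes of the bonds that remain? O6-C5 rises to a double bond, and O6 ends as a carbonyl oxygen on C5. C10-C5 drops to a single bond. C9-C10 rises to a double bond. The bond from C9 to O3 is drawn double on both sides of the arrow, and C9 ends with a double bond on each side of it, as the ketene end of the chain. C4-O1 rises to a triple bond.

What comes out of the step? There are two products: the alpha-oxoketene `[O:3]=[C:9]=[CH:10][C:5](=[O:6])c1ccc(-c2cccc(Cl)c2)cc1` and carbon monoxide `[C-:4]#[O+:1]`, which consists of C4 and O1. The aryl group stays on C5, now a carbonyl carbon, and C10 keeps its hydrogen between that carbonyl and the ketene. Both benzene rings and the chlorine are the same on either side of the arrow.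

How far along its path does the saddle point of this step lie, and where does that stand among steps of its class?

A bond's progress is the share made of its change in Wiberg bond order from end to end of the path; the energies, electronic, in the gas phase, at B3LYP-D3(BJ)/def2-SVP, count from the minimum at the reactant end of the path. This step's barrier is 28.6 kcal/mol and its reaction energy +19.4 kcal/mol. At the saddle point O6-C4 measures 2.07 Å (bond order 0.25) and C4-C9 measures 2.08 Å (bond order 0.35).

The 158 steps of its class, computed alike, have a median of 69% for how far the two breaking bonds have come at the saddle point, and eight of ten lie between 65% and 74%; here it is 68% on the mean: this step lies inside that span. Up to a reaction energy of +18.8 kcal/mol, their median, these steps make up the less uphill half, with saddle points at a median of 67%; the other half at 72%: in this class the bonds have come less far at the saddle points of the less uphill steps; this step is of the more uphill half. Its class beside two others computed alike, in the order of their median reaction energies; each gives that median and the median of how far the bonds have come at the saddle points: an intramolecular Diels-Alder reaction, 166 steps: -36.3 kcal/mol, 35%; a 1,3-dipolar cycloaddition of a diazo compound to an alkene, 657 steps: -23.3 kcal/mol, 34%; this step's class, 158 steps: +18.8 kcal/mol, 69%.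

Over the steps of this step's class the bond in O6-C4's place is the further along at the saddle point in 78 of every 100, the one in C4-C9's place in 0; in 22 the two are level or no call can be made; in this step O6-C4 is the further along. Eight of ten or more of the steps of this step's class keep within 5 points of its median; allow for as much on a next step of the class; less far the less uphill that next step is. On the same geometries the more reliable ωB97M-V/def2-TZVP gives this step a reaction energy of +12.4 kcal/mol. At ωB97M-V/def2-TZVP the median reaction energy for this step's class would be about +12 kcal/mol in place of +18.8 kcal/mol. At ωB97M-V/def2-TZVP the median reaction energy for the 1,3-dipolar cycloaddition of a diazo compound to an alkene would be about -31 kcal/mol in place of -23.3 kcal/mol.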